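In the open-chain starting material `C[C:3](/[CH:7]=[C:5](/c1ccc(Br)cc1)[CH:6]=[CH2:2])=[C:1]=O`, a methyl group sits on C3 and a para-bromophenyl group sits on C5. The other chain carbons carry hydrogen alone: one on C7, one on C6 and two on C2. The reaction as drawn is `C[C:3](/[CH:7]=[C:5](/c1ccc(Br)cc1)[CH:6]=[CH2:2])=[C:1]=O>>C[C:3]1=[CH:7][C:5](c2ccc(Br)cc2)=[CH:6][CH2:2][C:1]1=O`.

The step drawn here, read from left to right, is a six-electron ring closure of a dienylketene to a cyclohexa-2,4-dienone.

At one end of the chain stands the ketene unit. C1 has no hydrogen; it is double-bonded to the oxygen and also double-bonded to C3. At the other end stands the methylene carbon C2, double-bonded to C6. Between these two double bonds, C3 is joined to C7 by a single bond, C7 is double-bonded to C5, and C5 is joined to C6 by a single bond. Reading along the chain from C1 gives C3, C7, C5, C6 and C2, six carbons in all, and the two end carbons, C1 and C2, are unconnected in the reactant. The para-bromophenyl group therefore sits on an inner carbon of the chain, and the methyl group sits on the carbon next to the ketene carbon C1.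

One bond forms: C1-C2 closes the chain into a ring. C3-C7 rises to a double bond, and C5-C6 rises to a double bond. C1-C3 drops to a single bond, C7-C5 drops to a single bond, and C6-C2 drops to a single bond. No bond breaks outright, and every hydrogen stays on its carbon.

New in the product is a six-membered carbon ring in which C1 is a ketone carbon and C2 is a ring methylene bonded to it.

In this class one molecule passes through the saddle point; level, geometries and harmonic frequencies: B3LYP-D3(BJ)/def2-SVP; an ideal gas, 298.15 K, 1 atm; barriers count from the minimum at the reactant end of the path. The Gibbs free energy of activation is the electronic barrier plus the changes in zero-point energy and thermal enthalpy, plus the entropy term, which is minus the temperature times the change in entropy. This reaction's barrier: 6.4 kcal/mol in electronic energy, 7.0 kcal/mol in free energy; the correction is +0.6 kcal/mol. The entropy term alone comes to +1.6 kcal/mol: a single molecule keeps its translation and nearly all its rotation on the way to the saddle point. Over 53 counted reactions of the class: a median of +1.0 kcal/mol, +0.6 kcal/mol to +1.2 kcal/mol for four in five; here it lies at the lower end of that range. For a further reaction of the class: its electronic barrier plus 1.0 kcal/mol, margin 0.4 kcal/mol: enough in at least four of five counted reactions. This reaction's own sum, 7.4 kcal/mol, misses the computed 7.0 kcal/mol by 0.4 kcal/mol: inside the margin.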